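Note to self: read the drawing before touching any number. The step as drawn: `FC(F)[CH2:8][OH:7].FC(F)(F)[C:6](c1ccccn1)=[O:3]>>FC(F)[CH:8]=[O:7].FC(F)(F)[C@@H:6](c1ccccn1)[OH:3]`. On the left, C8 carries a difluoromethyl group, H8, a further hydrogen and O7, and O7 carries H7. C6 carries a trifluoromethyl group and a six-membered pyridine ring, joined through the ring carbon next to the nitrogen, and C6 is double-bonded to O3. So each of the two carbons that change has a fluorinated group directly on it. Going through the drawing bond by bond: H8-C8 breaks, O7-H7 breaks, H8-C6 forms, H7-O3 forms. That makes two bonds forming and two breaking. C8-O7 rises to a double bond, and C6-O3 drops to a single bond.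

The step drawn here, read from left to right, is an uncatalysed transfer of two hydrogens from an alcohol to a carbonyl group.

The saddle point and the minima on both sides come from an optimisation at B3LYP-D3(BJ)/def2-SVP in the gas phase; every other level here is a single point on those structures. Open points: how high is the saddle point at each level? What reaction energy does each level give? How far does each barrier stand from the one at the geometry's own level?

For these notes, the setting, unless another is named: electronic energy, B3LYP-D3(BJ)/def2-SVP, the gas phase, with a barrier measured from the separated molecules. The starting number is a 21.1 kcal/mol barrier above the separated molecules, in electronic energy at B3LYP-D3(BJ)/def2-SVP in the gas phase. The first single point swaps the basis set and gives a 24.7 kcal/mol barrier above the separated molecules, in electronic energy at B3LYP-D3(BJ)/6-31G(d)//B3LYP-D3(BJ)/def2-SVP in the gas phase. Next comes a second functional on the reference basis set, with a 19.2 kcal/mol barrier above the separated molecules, in electronic energy at PBE0-D3(BJ)/def2-SVP//B3LYP-D3(BJ)/def2-SVP in the gas phase. Keeping that functional and changing the basis set brings a 25.3 kcal/mol barrier above the separated molecules, in electronic energy at PBE0-D3(BJ)/def2-TZVP//B3LYP-D3(BJ)/def2-SVP in the gas phase. The last level pairs a third functional with the reference basis set, and the calculation gives a 24.7 kcal/mol barrier above the separated molecules, in electronic energy at ωB97X-D/def2-SVP//B3LYP-D3(BJ)/def2-SVP in the gas phase.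

Now the reaction energies, in the same sequence. The reference level has a reaction energy of 0.9 kcal/mol between the separate, relaxed molecules of the two sides, in electronic energy at B3LYP-D3(BJ)/def2-SVP in the gas phase. Swapping the basis set gives a reaction energy of 1.8 kcal/mol between the separate, relaxed molecules of the two sides, in electronic energy at B3LYP-D3(BJ)/6-31G(d)//B3LYP-D3(BJ)/def2-SVP in the gas phase. The second functional has a reaction energy of 0.5 kcal/mol between the separate, relaxed molecules of the two sides, in electronic energy at PBE0-D3(BJ)/def2-SVP//B3LYP-D3(BJ)/def2-SVP in the gas phase. With its other basis set, the entry is a reaction energy of 0.5 kcal/mol between the separate, relaxed molecules of the two sides, in electronic energy at PBE0-D3(BJ)/def2-TZVP//B3LYP-D3(BJ)/def2-SVP in the gas phase. The third functional closes the series with a reaction energy of 0.1 kcal/mol between the separate, relaxed molecules of the two sides, in electronic energy at ωB97X-D/def2-SVP//B3LYP-D3(BJ)/def2-SVP in the gas phase.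

Back to the barriers, and how far each level stands from the reference. Taking the basis set swap, with B3LYP-D3(BJ)/def2-SVP as the reference, B3LYP-D3(BJ)/6-31G(d)//B3LYP-D3(BJ)/def2-SVP gives a barrier, counted from the separated molecules, that is 3.6 kcal/mol higher, in electronic energy in the gas phase. For the second functional, with B3LYP-D3(BJ)/def2-SVP as the reference, PBE0-D3(BJ)/def2-SVP//B3LYP-D3(BJ)/def2-SVP gives a barrier, counted from the separated molecules, that is 1.9 kcal/mol lower, in electronic energy in the gas phase. Changing its basis set, with B3LYP-D3(BJ)/def2-SVP as the reference, PBE0-D3(BJ)/def2-TZVP//B3LYP-D3(BJ)/def2-SVP gives a barrier, counted from the separated molecules, that is 4.2 kcal/mol higher, in electronic energy in the gas phase. And for the third functional, with B3LYP-D3(BJ)/def2-SVP as the reference, ωB97X-D/def2-SVP//B3LYP-D3(BJ)/def2-SVP gives a barrier, counted from the separated molecules, that is 3.6 kcal/mol higher, in electronic energy in the gas phase.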